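`O=[S:7]1(=O)[CH2:9][CH:3]=[C:4](C(F)(F)F)[C@@H:8]1c1ccccc1`

The ring on the board has five atoms: S7, C8, C4, C3 and C9. S7 carries two oxygens, C8 carries the phenyl group, C4 next to it carries the trifluoromethyl group, and C9 is a plain methylene end. C3 and C4 share the ring's double bond. We write the step out in full: `O=[S:7]1(=O)[CH2:9][CH:3]=[C:4](C(F)(F)F)[C@@H:8]1c1ccccc1>>O=[S:7]=O.FC(F)(F)/[C:4]([CH:3]=[CH2:9])=[CH:8]/c1ccccc1`.

As drawn, from left to right, this step is a cheletropic loss of sulfur dioxide from a 3-sulfolene to a diene.

Reading the two sides, C9-S7 breaks and C8-S7 breaks. C3-C4 drops to a single bond, C9-C3 rises to a double bond and C4-C8 rises to a double bond.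

What would one expect from the structures alone? One would expect the phenyl group to make C8 a benzylic position. The forecaster reasoned that conjugation with the ring should stabilise the partial breaking of C8-S7. The trifluoromethyl group on C4 should be roughly neutral overall. The forecaster expected this activation to trim the barrier of the parent ring. The forecaster thought that the opening of the ring and the conjugated aryl diene should offset the bonds lost. The step should then be exothermic by a limited margin.

Now we need a number for the climb. The level is ωB97M-V/def2-TZVP//B3LYP-D3(BJ)/def2-SVP in the gas phase and the energies are given in electronic energy, unless something else is named; a barrier is counted from the reactant at its lowest located minimum. The calculation gives a 34.4 kcal/mol barrier in electronic energy above the reactant at its lowest located minimum at ωB97M-V/def2-TZVP//B3LYP-D3(BJ)/def2-SVP in the gas phase. The blind forecast of 31.0 kcal/mol for the barrier in electronic energy above the reactant at its lowest located minimum at ωB97M-V/def2-TZVP//B3LYP-D3(BJ)/def2-SVP in the gas phase lies 3.4 kcal/mol under the calculated value.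

Let us walk through the kinds of energy. Zero-point energy is the vibrational energy that a molecule keeps even in its lowest state. With that term included we have a 32.4 kcal/mol barrier in electronic energy with zero-point energy above the reactant at its lowest located minimum at ωB97M-V/def2-TZVP//B3LYP-D3(BJ)/def2-SVP in the gas phase. Enthalpy brings a 32.8 kcal/mol barrier in enthalpy above the reactant at its lowest located minimum at ωB97M-V/def2-TZVP//B3LYP-D3(BJ)/def2-SVP in the gas phase. Moving on to free energy, we write a 32.1 kcal/mol barrier in free energy (harmonic, 1 atm) above the reactant at its lowest located minimum at ωB97M-V/def2-TZVP//B3LYP-D3(BJ)/def2-SVP in the gas phase.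

Now we keep the geometries and vary the method. On the geometries optimised at B3LYP-D3(BJ)/def2-SVP, the saddle point's and those of the minima on both sides, the barrier in electronic energy above the reactant at its lowest located minimum in the gas phase comes to 19.6 kcal/mol at B3LYP-D3(BJ)/def2-SVP, 21.7 kcal/mol at B3LYP/6-31G(d), 21.8 kcal/mol at B3LYP-D3(BJ)/6-31G(d), 31.4 kcal/mol at M06-2X/def2-TZVP and 34.4 kcal/mol at ωB97M-V/def2-TZVP. Going from B3LYP-D3(BJ)/def2-SVP to M06-2X/def2-TZVP//B3LYP-D3(BJ)/def2-SVP, in electronic energy in the gas phase, raises the barrier, counted from the reactant at its lowest located minimum, by 11.8 kcal/mol.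

Last comes a continuum medium. Going from the gas phase to the SMD (solvation model based on density) continuum model of acetonitrile at B3LYP-D3(BJ)/def2-SVP, in electronic energy, raises the barrier, counted from the reactant at its lowest located minimum, by 2.3 kcal/mol.

Where does the step lead? The calculation finds a reaction energy of 12.4 kcal/mol in electronic energy between the minima at the two ends of the path at ωB97M-V/def2-TZVP//B3LYP-D3(BJ)/def2-SVP in the gas phase. As for where the step ends, the blind forecast of -8.0 kcal/mol for the reaction energy in electronic energy between the separate, relaxed molecules of the two sides at ωB97M-V/def2-TZVP//B3LYP-D3(BJ)/def2-SVP in the gas phase lies 23.7 kcal/mol under the calculated value.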